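Reading `FC(F)(F)/[CH:2]=[CH:6]/[CH:9]=[CH2:1].C[C:8](C)=[CH:3][N+](=O)[O-]>>C[C:8]1(C)[C@H:2](C(F)(F)F)[CH:6]=[CH:9][CH2:1][C@H:3]1[N+](=O)[O-]` from left to right, C1-C3 and C2-C8 are the two bonds that have to form. No bond is drawn as breaking. C3-C8 drops to a single bond, C1-C9 and C6-C2 each drop to a single bond, and C9-C6 rises to a double bond. C2 carries the trifluoromethyl group, C3 the nitro group and C8 two methyl groups. In the product, C8, C2, C6, C9, C1 and C3 make up a ring of six atoms, with the one remaining double bond at C9-C6. The step drawn here, read from left to right, is a Diels-Alder reaction. The transition state is exo, and its reacting atoms form a ring of six atoms.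

How high is the barrier at this saddle point? What number stands for that barrier once the kind of energy changes, and what number once the level of theory changes on the same geometries? A starting convention comes first: unless the sentence names something else, read every energy as electronic energy at ωB97M-V/def2-TZVP on geometries from B3LYP-D3(BJ)/def2-SVP in the gas phase and every barrier as measured from the separated molecules. On that basis the calculation arrives at a barrier of 22.3 kcal/mol at ωB97M-V/def2-TZVP//B3LYP-D3(BJ)/def2-SVP in the gas phase, in electronic energy, above the separated molecules.

Zero-point energy is the vibrational energy that a molecule keeps even in its lowest vibrational state. With this term included, the same saddle point has a barrier of 24.2 kcal/mol at ωB97M-V/def2-TZVP//B3LYP-D3(BJ)/def2-SVP in the gas phase, in electronic energy with zero-point energy, above the separated molecules. Enthalpy is the next kind of energy, and for it the computed value is a barrier of 23.2 kcal/mol at ωB97M-V/def2-TZVP//B3LYP-D3(BJ)/def2-SVP in the gas phase, in enthalpy, above the separated molecules. Passing to free energy brings a barrier of 39.1 kcal/mol at ωB97M-V/def2-TZVP//B3LYP-D3(BJ)/def2-SVP in the gas phase, in free energy (harmonic, 1 atm), above the separated molecules. The treatment of the low modes is the next choice, and it yields a barrier of 39.3 kcal/mol at ωB97M-V/def2-TZVP//B3LYP-D3(BJ)/def2-SVP in the gas phase, in free energy (low modes after Grimme, 1 atm), above the separated molecules. A change of standard state gives a barrier of 37.2 kcal/mol at ωB97M-V/def2-TZVP//B3LYP-D3(BJ)/def2-SVP in the gas phase, in free energy (harmonic, 1 M), above the separated molecules. With that standard state and the low-mode treatment both in place, the saddle point stands at a barrier of 37.4 kcal/mol at ωB97M-V/def2-TZVP//B3LYP-D3(BJ)/def2-SVP in the gas phase, in free energy (low modes after Grimme, 1 M), above the separated molecules.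

The geometries can stay as they are while the level of theory for the energy changes. On the geometries optimised at B3LYP-D3(BJ)/def2-SVP, the saddle point's and those of the minima on both sides, the barrier in electronic energy above the separated molecules in the gas phase comes to 14.7 kcal/mol at B3LYP-D3(BJ)/def2-SVP, 21.5 kcal/mol at M06-2X/def2-TZVP, 18.7 kcal/mol at ωB97X-D/def2-SVP and 22.3 kcal/mol at ωB97M-V/def2-TZVP. Level by level, set against B3LYP-D3(BJ)/def2-SVP, M06-2X/def2-TZVP//B3LYP-D3(BJ)/def2-SVP raises the barrier, counted from the separated molecules, by 6.8 kcal/mol; both barriers are in electronic energy in the gas phase. In the same way, set against B3LYP-D3(BJ)/def2-SVP, ωB97X-D/def2-SVP//B3LYP-D3(BJ)/def2-SVP raises the barrier, counted from the separated molecules, by 4.0 kcal/mol; both barriers are in electronic energy in the gas phase.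

Where does the step lead? The step shows a -36.6 kcal/mol reaction energy at B3LYP-D3(BJ)/def2-SVP in the gas phase, in electronic energy, between the minima at the two ends of the path. It also shows a -41.8 kcal/mol reaction energy at ωB97M-V/def2-TZVP//B3LYP-D3(BJ)/def2-SVP in the gas phase, in electronic energy, between the minima at the two ends of the path.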